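Student: Can you take me through what happens when this diazo compound meets this alkene?

Tutor: Gladly, and we begin with what the drawing shows. The alkene is `C[C:6](C(=O)C(F)(F)F)=[CH2:1]`. Its carbon C6 carries a methyl group and a carbonyl group, and the carbonyl carbon in turn carries a trifluoromethyl group. Its other carbon, C1, is a bare methylene end with two hydrogens. The diazo compound is `[CH2:9]=[N+:5]=[N-:8]`. Here C9 is a methylene end as well, joined to N5, the central nitrogen with the formal positive charge, and N5 is joined to the terminal N8 with the formal negative charge. As drawn, the whole step is `[CH2:9]=[N+:5]=[N-:8].C[C:6](C(=O)C(F)(F)F)=[CH2:1]>>C[C@@:6]1(C(=O)C(F)(F)F)[CH2:9][N:5]=[N:8][CH2:1]1`.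

As drawn, from left to right, this step is a 1,3-dipolar cycloaddition of a diazo compound to an alkene.

Reading the two sides against each other, two bonds form: C9-C6 and N8-C1. So C9 goes to the carbon with the two substituents, and N8 goes to the methylene end C1. On the right we have a ring of five atoms, C6, C9, N5, N8 and C1, with a double bond between N5 and N8. In that ring C6-C1 drops to a single bond, and C9-N5 drops to a single bond too. C6 keeps its methyl and its carbonyl group.

Before we follow the path, two conventions. Energies are given in electronic energy at B3LYP-D3(BJ)/def2-SVP in the gas phase and a barrier is counted from the complex of the two partners, unless something else is named. Bond orders are Wiberg bond orders in the IAO basis and charges are IAO charges.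

Now take the distances C9 to C6 and N8 to C1 along the path: at 25% of the stretch of the path in which the bonds change, the electronic energy at B3LYP-D3(BJ)/def2-SVP in the gas phase is 11.6 kcal/mol above the complex of the two partners, with C9-C6 at 2.50 Å (bond order 0.13), N8-C1 at 2.29 Å (0.20).

Where does the transition state lie? The transition state comes at 45% of the stretch of the path in which the bonds change.

How high does that transition state stand? The calculation gives a 15.0 kcal/mol barrier above the complex of the two partners, in electronic energy at B3LYP-D3(BJ)/def2-SVP in the gas phase. Beside it stands a 17.1 kcal/mol barrier above the complex of the two partners, in electronic energy at ωB97M-V/def2-TZVP//B3LYP-D3(BJ)/def2-SVP in the gas phase.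

And how far have the bond changes come there? Judged by how far the bond changes have come at the transition state, 36% on average (under 40% early, over 60% late), the transition state is early; the per cent of the stretch says where it lies on the way, which is another measure.

In the optimised structure at the transition state, the reacting atoms form a ring of five atoms, and the carbonyl group on C6 is s-trans, with its oxygen on the side of its bond to C6 away from the double bond C6-C1. The path has a single stage.

Turn again to C9-C6 and N8-C1: at 97% of the stretch of the path in which the bonds change, the electronic energy at B3LYP-D3(BJ)/def2-SVP in the gas phase is 16.8 kcal/mol below the complex of the two partners, with C9-C6 at 1.69 Å (bond order 0.87), N8-C1 at 1.58 Å (0.94). At 97% of that stretch the path is not yet at its end: the energy there lies 6.5 kcal/mol above the minimum at the product end of the path. For this step, the calculation finds a reaction energy of -23.3 kcal/mol between the minima at the two ends of the path, in electronic energy at B3LYP-D3(BJ)/def2-SVP in the gas phase. With the geometries unchanged, a better level, ωB97M-V/def2-TZVP, gives this step a reaction energy of -30.4 kcal/mol.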